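How far can a class's median stand in for one of its members? Notes to self on one case, worked from the drawings toward the numbers.

The case is `C[O:1][C:5](C)(N)[CH2:6][NH:2]C>>C[O:1][CH2:6][C:5](C)(N)[NH:2]C`. The reactant `C[NH:2][CH2:6][C:5](C)(N)[O:1]C` carries a methoxy oxygen, O1, on the quaternary carbon C5, and a methylamino nitrogen, N2, on the neighbouring methylene carbon C6. In the product `C[NH:2][C:5](C)(N)[CH2:6][O:1]C` the two groups have swapped carbons. Reading off the labels: C5-N2 forms and C6-O1 forms, while C5-O1 breaks and C6-N2 breaks. C5 keeps its methyl group and its amino group throughout, and the carbon-carbon link from C5 to C6 stays as drawn. The reacting atoms O1, C5, C6 and N2 form a ring of four atoms at the transition state. Reactant and product are isomers with the same count of bonds of both kinds, carbon to oxygen and carbon to nitrogen.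

What makes this reaction part of a class, and over which reactions are the class's numbers counted?

The members of the class share this much: C5-N2 and C6-O1 form, and C5-O1 and C6-N2 break, from one reactant molecule, in the RGD1 data set, computed anew at B3LYP-D3(BJ)/def2-SVP. Nothing else is shared by rule. The numbers of the class are counted over the 52 reactions of this class from the RGD1 data set that we have computed anew, each with a path of our own that joins its two ends.

The convention for the energies: barriers are counted from the minimum at the reactant end of the path; unless something else is named they are given in electronic energy, in the gas phase, at ωB97M-V/def2-TZVP//B3LYP-D3(BJ)/def2-SVP.

How close does the card come when it is tried on its own members? The test over them yields a mean absolute error of 4.8 kcal/mol for the card's own estimate of the barrier in electronic energy (the median of the other members), each member left out in turn.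

Now the anchor itself. The card has a median barrier of the class of 80.5 kcal/mol in electronic energy above the minimum at the reactant end of the path. Toward the bottom of the spread it has a 10th-percentile barrier of the class of 74.3 kcal/mol.

What does the card say for my reaction when my reaction is kept out of the count? Here the class card's estimate of 80.6 kcal/mol for the barrier in electronic energy above the minimum at the reactant end of the path at ωB97M-V/def2-TZVP//B3LYP-D3(BJ)/def2-SVP in the gas phase, made without this reaction, came out 5.3 kcal/mol too high.

Next, the reaction's own energies. For the swap of O1 and N2 the calculation finds a 75.3 kcal/mol barrier in electronic energy above the minimum at the reactant end of the path at ωB97M-V/def2-TZVP//B3LYP-D3(BJ)/def2-SVP in the gas phase. Between the two isomers it finds a reaction energy of 0.1 kcal/mol in electronic energy between the minima at the two ends of the path at ωB97M-V/def2-TZVP//B3LYP-D3(BJ)/def2-SVP in the gas phase.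

Lengths come at the end, and a note on terms goes with them: by bond order is meant the Wiberg bond order in the IAO basis, at B3LYP-D3(BJ)/def2-SVP. Where on the path does the saddle point lie? In the calculation the saddle point is central.

How do the four bonds of the ring look there? The optimised saddle point has 1.68 Å for C5-N2 and 2.25 Å for C6-O1 and 2.51 Å for C5-O1 and 1.60 Å for C6-N2 at the transition state. On the two oxygen contacts, C6-O1 at the transition state, 2.25 Å, is shorter than C5-O1, 2.51 Å. Which of the changes at C5 has come further? Going by bond order, at the transition state, C5-N2 is less advanced than C5-O1. For the two forming bonds, C5-N2 is further along than C6-O1 at the transition state.

How do the card's lengths do, bond by bond? For the new bond to nitrogen, the class card's estimate of 1.69 Å for C5-N2 at the transition state, made without this reaction, came out 0.01 Å too long. For the new bond to oxygen, the class card's estimate of 2.27 Å for C6-O1 at the transition state, made without this reaction, came out 0.02 Å too long. For the breaking bond to nitrogen, the class card's estimate of 1.68 Å for C6-N2 at the transition state, made without this reaction, came out 0.08 Å too long. For the breaking bond to oxygen, the class card's estimate of 2.32 Å for C5-O1 at the transition state, made without this reaction, came out 0.19 Å too short.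

Where does that breaking bond sit in the class's spread? The card has a median C5-O1 length of 2.32 Å at the transition states of the class and a 90th-percentile C5-O1 length of 2.44 Å.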